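The bonds to make and break come straight off the drawing, `C[C+]([CH:9]=[CH2:2])[C:5](Cl)=[CH2:8]>>CC1=[C:5](Cl)[CH2:8][CH2:2][CH+:9]1`: one bond has to be made, C2-C8, and none has to be broken outright, while C2-C9 and C5-C8 each drop to a single bond. The step drawn here, read from left to right, is a 4 pi electrocyclic ring closure of a pentadienyl cation.

Take the reactant on its own, `[CH2:2]=[CH:9][C+](C)[C:5](=[CH2:8])Cl`. It is an open chain of five carbons, running C2, C9, a central carbon without a label, C5, C8. The central carbon carries the formal positive charge and has three carbon neighbours: a methyl group, C9 and C5. On one side of it stands a plain vinyl arm: C9 bears one hydrogen, and C2 is a methylene end with two hydrogens. On the other side, C5 bears a chlorine and no hydrogen, and it is double-bonded to C8, the second methylene end. The two atoms that have to meet, C2 and C8, therefore carry hydrogens and no substituent. The chlorine and the methyl group both stand on inner atoms of the chain. No atom enters or leaves the molecule: one cation goes in, one cation comes out, and every hydrogen stays on the carbon that holds it.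

Joining the two chain ends closes a five-membered ring, `CC1=[C:5](Cl)[CH2:8][CH2:2][CH+:9]1`. In this product, C2 and C8 are neighbouring ring methylene groups, C5 keeps its chlorine and has a new double bond to the methyl-bearing carbon, and the formal positive charge now stands on C9.

Electronic energies in the gas phase, barriers from the reactant at its lowest located minimum; both levels on geometries from B3LYP-D3(BJ)/def2-SVP. This step's barrier reads 5.9 kcal/mol at B3LYP-D3(BJ)/def2-SVP and 4.3 kcal/mol at ωB97M-V/def2-TZVP, a move by -1.6 kcal/mol. Its class, 188 steps computed alike, has a median of -2.1 kcal/mol for that change, with eight of ten from -4.1 kcal/mol to -0.4 kcal/mol: this step lies inside that span. What to allow for on a next step of this class computed alike: 2.0 kcal/mol around the barrier at B3LYP-D3(BJ)/def2-SVP with the class's median added, as in eight of ten or more of these steps. For this step the sum is 3.8 kcal/mol and the barrier at ωB97M-V/def2-TZVP 4.3 kcal/mol: 0.5 kcal/mol apart, within the allowance; without the median added the miss is 1.6 kcal/mol; this step is itself among the 188 steps counted.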